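`COC[C-:3]([N+:8](C)=[CH2:4])[CH:10]=[C:5](C)[CH3:1]>>COC/[C:3]([N:8](C)[CH3:4])=[CH:10]/[C:5](C)=[CH2:1]`

`CC[C-:3]([N+:8](C)=[CH2:4])[CH:10]=[C:5](C)[CH3:1]>>CC/[C:3]([N:8](C)[CH3:4])=[CH:10]/[C:5](C)=[CH2:1]`

Read from left to right, both reactions drawn here are of one class: each is a [1,6] shift of hydrogen from a methyl group, cis to the dipole on the far carbon of the vinyl group, to the methylene end of a vinyl azomethine ylide, giving an N-methyl-1-aminodiene.

The single change between the two structures stands on C3, which carries a methoxymethyl group in the methoxymethyl member and an ethyl group in the ethyl member. C3 belongs to neither bond that is made or broken in the hydrogen transfer: it is joined to C4 through N8, and to C1 through C10 and C5, so the varied group stands on an atom next to N8 and C10. Each reactant is an ylide with a formal negative charge on C3 and a formal positive charge on N8. N8 also carries a methyl group and is doubly bonded to the methylene carbon C4. The vinyl unit on C3 is the C5-C10 double bond, and C5 bears two methyl groups, one of which is C1, the carbon that holds H1. In both reactions H1-C4 forms and H1-C1 breaks. In the same step, C1-C5 rises to a double bond, C10-C3 rises to a double bond, C5-C10 drops to a single bond and N8-C4 drops to a single bond. Each product is a neutral diene with a dimethylamino group on C3, in which C4 is now a methyl group on N8.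

Both members' barriers are counted from the reactant at its lowest located minimum; no structure is optimised anew for either level: the geometries are those of B3LYP-D3(BJ)/def2-SVP; at 1.0 kcal/mol or less a gap counts as too close to call; the numbers compared are electronic energies in the gas phase.

At B3LYP/def2-SVP, the methoxymethyl member has a barrier of 8.2 kcal/mol and the ethyl member one of 5.9 kcal/mol: the two lie 2.3 kcal/mol apart, and the ethyl member has the lower barrier.

At B3LYP-D3(BJ)/def2-SVP one finds a barrier of 6.5 kcal/mol for the methoxymethyl member and of 5.7 kcal/mol for the ethyl member; the gap, 0.8 kcal/mol, is too close to call.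

From B3LYP/def2-SVP to B3LYP-D3(BJ)/def2-SVP the methoxymethyl member's barrier moves by -1.7 kcal/mol and the ethyl member's by -0.2 kcal/mol; the ethyl member's barrier less the methoxymethyl member's makes a gap of -2.3 kcal/mol before the change and of -0.8 kcal/mol after, a move of 1.5 kcal/mol.

With 80 pairs of 81 reactions of this class counted, a gap moves by 0.3 kcal/mol in the median where a barrier moves by 1.1 kcal/mol (sizes alone), and by 0.9 kcal/mol or less in eight pairs of ten; of the 47 pairs whose gap is called at B3LYP/def2-SVP, the order at B3LYP-D3(BJ)/def2-SVP is the same in 39, the reverse in none and too close to call in 8; this pair is among those counted.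

Should a further pair of this class come up, carry the gap over from B3LYP/def2-SVP to B3LYP-D3(BJ)/def2-SVP unchanged and allow 0.9 kcal/mol, which covers eight cases of ten; a single barrier is another matter: its median move, 1.1 kcal/mol, is at least twice the gap's, 0.3 kcal/mol; the 0.9 kcal/mol comes from the spread of the gaps' moves and says nothing of the error of either level.

With 1.5 kcal/mol, the move of this pair's gap lies beyond the allowance of 0.9 kcal/mol; the ethyl member has the lower barrier at B3LYP/def2-SVP; at B3LYP-D3(BJ)/def2-SVP the two are too close to call.

How often such an estimate holds was counted on some computed cases of the class; for further cases it may hold less often.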